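I start at the reactant end of the path, and I start with the drawing: `O=[C:4]=[C:8](C1OCCO1)C1OCCO1.FC(F)(F)[C:1]#[CH:7]>>O=[C:4]1[C:8](C2OCCO2)(C2OCCO2)[C:1](C(F)(F)F)=[CH:7]1`. As drawn, from left to right, this step is a [2+2] cycloaddition of a ketene with an alkyne to a cyclobutenone.

Now I read the left side. The first molecule is a ketene. C4 carries the oxygen through a double bond, and it is double-bonded to C8 as well. C8 carries two five-membered rings, each with two oxygens, joined through the ring carbon between those oxygens. The second molecule is an alkyne. C1 bears the trifluoromethyl group. C7 bears the hydrogen. C7-C1 is drawn triple.

Now the right side. I count the bonds that must form: two. C8-C1 is a new bond. C4-C7 is a new bond. C8-C4 drops to a single bond. C7-C1 is drawn double here. The product as drawn holds a four-membered ring. Going round it I pass C4, C8, C1 and C7, and then I am back at C4. C8 keeps both five-membered rings. C1 keeps the trifluoromethyl group. C4 keeps its oxygen.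

I fix my terms here. The level is B3LYP-D3(BJ)/def2-SVP in the gas phase, the energies are given in electronic energy and a barrier is counted from the complex of the two partners, unless something else is named. Bond orders are Wiberg bond orders in the IAO basis and charges are IAO charges.

Do C4-C7 and C8-C1 change together, or one after the other? Along the path C8-C1 lags behind C4-C7. At what point of the stretch does each of them reach the middle of its change? C4-C7 reaches half of its change at 24% of the stretch of the path in which the bonds change, and C8-C1 reaches half of its change at 47% of that stretch.

C4 and C7 are the atoms I watch now, with C8 and C1 beside them. Once 24% of the stretch of the path in which the bonds change lies behind, the electronic energy at B3LYP-D3(BJ)/def2-SVP in the gas phase has come to 35.4 kcal/mol above the complex of the two partners; C8-C1 measures 2.66 Å (bond order 0.16), C4-C7 measures 1.76 Å (0.52).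

Where does the transition state lie? The transition state is reached at 28% of the stretch of the path in which the bonds change. How high is it? The computed answer is a barrier of 35.7 kcal/mol above the complex of the two partners, in electronic energy at B3LYP-D3(BJ)/def2-SVP in the gas phase. Beside it I place a barrier of 42.5 kcal/mol above the complex of the two partners, in electronic energy at ωB97M-V/def2-TZVP//B3LYP-D3(BJ)/def2-SVP in the gas phase. Where does that leave it between early and late? Early or late is judged here by the bond orders: on average the two forming bonds have come 42% of their way at the transition state (early under 40%, late over 60%), which makes it central; the place on the way, in per cent of the stretch, is a second measure. Which of the two new bonds has come further at the transition state? At the transition state, C4-C7 is further along than C8-C1.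

I move on along the path and keep my eye on C8 and C1. Once 50% of the stretch of the path in which the bonds change lies behind, the electronic energy at B3LYP-D3(BJ)/def2-SVP in the gas phase has come to 30.9 kcal/mol above the complex of the two partners; C8-C1 measures 2.35 Å (bond order 0.51), C4-C7 measures 1.54 Å (0.86). The path goes on beyond the point at 50% of that stretch: the energy there is still 73.2 kcal/mol above the minimum at the product end of the path. The calculation gives a reaction energy of -42.3 kcal/mol between the minima at the two ends of the path, in electronic energy at B3LYP-D3(BJ)/def2-SVP in the gas phase.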